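Which bonds have to be made and broken, and between which labelled atoms, in `C[C:5](=O)[O:8]/[C:3](C)=[N:1]/CC#N>>C[C:5](=O)[N:1](CC#N)[C:3](C)=[O:8]`?

As drawn, from left to right, this step is a Mumm rearrangement.

N1-C5 forms, and O8-C5 breaks. The acetyl carbon C5 thereby exchanges O8 for N1 as its partner. Two further bonds change in the drawing: C3-O8 rises to a double bond, and C3-N1 drops to a single bond.

What sits at these atoms in the reactant? The reactant is one open-chain molecule. C5 bears a methyl group and a doubly bonded oxygen, and its third bond runs to O8. O8 links C5 to C3. C3 bears a second methyl group and stands doubly bonded to N1. The other substituent on N1 is the methylene carbon of a cyanomethyl group, and N1 carries no hydrogen.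

What is new in the product? N1 now bears three carbons: C3, C5 and that methylene carbon. C3 and C5 are both carbonyl carbons, and the oxygen on C3 is O8.

Harmonic frequencies, geometries and energies all come from B3LYP-D3(BJ)/def2-SVP, gas phase; both barriers are heights above the reactant at its lowest located minimum; throughout this class one molecule passes through the saddle point. The zero-point energy is the vibrational energy left at absolute zero; the saddle point's share less the starting point's is added to the electronic barrier. The electronic barrier of this step, 17.3 kcal/mol, becomes 16.6 kcal/mol with zero-point energy: the correction amounts to -0.7 kcal/mol. Four in five of 155 counted steps of the class show a correction from -1.1 kcal/mol to -0.6 kcal/mol, median -0.8 kcal/mol; this step's correction lies inside that range. The electronic barrier of a further step, lowered by 0.8 kcal/mol, estimates the barrier with zero-point energy; the margin, 0.3 kcal/mol, was enough for at least four in five counted steps. Applied here the rule yields 16.5 kcal/mol, the calculation 16.6 kcal/mol; that leaves 0.1 kcal/mol, which is inside the margin.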